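How far along its path does the saddle point of this step lie, and where does that stand among steps of its kind?

Let us start at the reactant end of the path, before any bond has started to change. There we have the two molecules on the left of this reaction: `Clc1cccc([N:9]=[N+:4]=[N-:6])c1.C1[CH:5]=[CH:8]1>>Clc1cccc([N:9]2[N:4]=[N:6][C@H:8]3C[C@@H:5]23)c1`. The step drawn here, read from left to right, is a 1,3-dipolar cycloaddition of an azide to an alkene.

Take the azide. It is a chain of three nitrogens, N9, N4 and N6, and N9 is the end attached to a benzene ring. As drawn, N4 carries the positive formal charge and N6 the negative one, a double bond joins N9 to N4, and another joins N4 to N6. The benzene ring bears one chlorine, which stands meta to the ring carbon holding N9. So N9 carries an aryl group, N4 carries no substituent, and N6 is the bare terminal atom of the chain.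

Now the alkene. It is cyclopropene: a three-membered ring of carbons, with a double bond between C5 and C8 and a methylene carbon joined to both of them. Each of C5 and C8 carries one hydrogen and that methylene group.

Then follow the bonds. N9 meets C5, and N9-C5 forms. N6 meets C8, and N6-C8 forms. That makes two new bonds, and no bond breaks. N9-N4 drops to a single bond, and C5-C8 drops to a single bond. In the product a double bond joins N4 to N6, and N9, N4, N6, C8 and C5 make up a five-membered ring. That ring shares the C5-C8 bond with the three-membered ring, whose methylene carbon stays in place. C5 and C8 each keep their hydrogen, and N9 keeps its aryl group with the chlorine meta to it.

Between the two ends of the path lies the saddle point. There the reacting atoms N9, N4, N6, C8 and C5 form a ring of five atoms.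

A bond's progress is the share made of its change in Wiberg bond order from end to end of the path; the energies, electronic, in the gas phase, at B3LYP-D3(BJ)/def2-SVP, count from the complex of the two partners. 14.4 kcal/mol is the barrier, -48.7 kcal/mol the reaction energy. At the saddle point N9-C5 measures 2.25 Å (bond order 0.24) and N6-C8 measures 2.23 Å (bond order 0.28). 25%: so far, on the mean, the two forming bonds have come at the saddle point; over 434 steps of the class, computed alike, the median is 35%, and the middle eight tenths run from 26% to 39%: this step lies at the lower edge of that span, within a point of its end. Halved at the median of their reaction energies, -21.0 kcal/mol, these steps show a median of 34% at the saddle points of the more downhill half and of 37% in the other half: in this class the bonds have come less far at the saddle points of the more downhill steps; this step is of the more downhill half. From class to class: of the 87 classes computed alike, the third whose median reaction energies are the most downhill (-107.9 kcal/mol to -31.5 kcal/mol) has its classes' saddle points at a median of 27%, the middle third 39%, the third at the uphill end (-9.5 kcal/mol to +39.7 kcal/mol) 51%; this step's class, at -21.0 kcal/mol, is of the middle third; for related steps textbooks know this direction, the more downhill the earlier the saddle point, as the Hammond postulate. Within 9 points of the median of this step's class: there lie eight of ten or more of its steps, and so much a next step of the class has to allow for; less far the more downhill that next step is.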